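Which bonds have to be made and broken in `CC(=O)[N-:3][N+:8](C)=[CH2:9].C/[CH:5]=[CH:7]\OC(F)(F)F>>CC(=O)[N:3]1[N:8](C)[CH2:9][C@H:5](C)[C@@H:7]1OC(F)(F)F`? You need two new bonds, C9-C5 and N3-C7. C9-N8 drops to a single bond, and C5-C7 drops to a single bond. The step drawn here, read from left to right, is a 1,3-dipolar cycloaddition of an azomethine imine to an alkene.

Now look at the two molecules one at a time. What do you see in `[CH2:9]=[N+:8](C)[N-:3]C(C)=O`? You have a chain of three atoms: N3, N8 and C9. N3 carries the formal negative charge and an acetyl group. N8, the middle atom, carries the formal positive charge and a methyl group, and it is double-bonded to C9. C9 is a methylene end with two hydrogens. And the alkene `C/[CH:5]=[CH:7]\OC(F)(F)F`? Each of its two carbons, C5 and C7, holds one hydrogen. C5 carries a methyl group, and C7 carries a trifluoromethoxy group through its oxygen. As drawn, these two groups stand cis across the double bond.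

What is new in the product `CC(=O)[N:3]1[C@@H:7](OC(F)(F)F)[C@@H:5](C)[CH2:9][N:8]1C`? You now have a neutral five-membered ring of N3, N8, C9, C5 and C7, with no formal charge on either nitrogen. C5 now bears C9, C7, its methyl group and one hydrogen. C7 now bears N3, C5, the trifluoromethoxy oxygen and one hydrogen. Both carbons are stereocentres.

On geometries from B3LYP-D3(BJ)/def2-SVP throughout: electronic energies in the gas phase, with barriers from the separated molecules. From B3LYP/def2-SVP to B3LYP-D3(BJ)/def2-SVP this step's barrier goes from 17.0 kcal/mol to 6.7 kcal/mol: by -10.3 kcal/mol. In its class 339 steps are computed alike, median move -9.6 kcal/mol; the middle eight tenths reach from -10.8 kcal/mol to -8.3 kcal/mol: this step lies inside that span. For a next step computed alike, put the B3LYP-D3(BJ)/def2-SVP barrier at the B3LYP/def2-SVP barrier plus the class's median, allowance 1.3 kcal/mol: eight of ten or more of the counted steps lay inside. If nothing is added, this step's barrier at B3LYP/def2-SVP is 10.3 kcal/mol off the one at B3LYP-D3(BJ)/def2-SVP; the sum with the median, 7.4 kcal/mol, is 0.7 kcal/mol off, within the allowance. The 339 steps counted do not include this step.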